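`[CH3:8][OH:1].C[C@H](c1ccoc1)[CH:4]=[O:3]>>[CH2:8]=[O:1].C[C@H](c1ccoc1)[CH2:4][OH:3]`

`[CH3:8][OH:1].CCC[C@@H](C)[CH:4]=[O:3]>>[CH2:8]=[O:1].CCC[C@@H](C)[CH2:4][OH:3]`

One class holds both reactions shown: taken from left to right as drawn, either one is an uncatalysed transfer of two hydrogens from an alcohol to a carbonyl group.

The single change between the two structures is one group on the aldehyde: the 3-furyl member carries a 3-furyl ring where the propyl member carries a propyl chain. On the left-hand side of each reaction stand methanol, with C8 bonded to O1, and that aldehyde, with its carbonyl group between C4 and O3. On the right-hand side stand formaldehyde and a primary alcohol, which carries its hydroxyl group on C4. The right-hand side has two bonds that the left-hand side has not: H8-C4 and H1-O3. Two bonds of the left-hand side are gone: H8-C8 and O1-H1. C8-O1 rises to a double bond, and C4-O3 drops to a single bond. On both sides the changed group stands on the carbon next to C4. It is bonded to none of the atoms C8, O1, C4 and O3. In the 3-furyl member a ring carbon makes the link to that neighbour of C4, and in the propyl member a methylene end of the chain does.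

The four reaction energies are electronic energies, computed at B3LYP-D3(BJ)/def2-SVP; reaction energies are ranked with their signs, the more negative being the lower, and not ranked at 1.0 kcal/mol or less apart; the four numbers rest on the structures optimised in the gas phase; for both members the reaction energy is taken between the separate, relaxed molecules of the two sides, right-hand side less left-hand side. Taken in the gas phase, the reaction energy is 3.7 kcal/mol in the 3-furyl member's case and 5.4 kcal/mol in the propyl member's: the 3-furyl member is lower in reaction energy by 1.7 kcal/mol. In a conductor-like polarizable continuum model of acetonitrile the reaction energy of the 3-furyl member is 4.8 kcal/mol and that of the propyl member 6.0 kcal/mol, so that the 3-furyl member lies 1.2 kcal/mol lower. The difference, the propyl member's reaction energy less the 3-furyl member's, is itself a reaction energy: that of a formal exchange, the propyl member's reaction run forwards and the 3-furyl member's run backwards. The 3-furyl member's reaction energy shifts by +1.1 kcal/mol between the gas phase and the conductor-like model of acetonitrile; the propyl member's shifts by +0.6 kcal/mol; that takes the difference from +1.7 kcal/mol to +1.2 kcal/mol: a change of 0.5 kcal/mol. From 215 reactions of this class 242 pairs were formed and counted: by size, reaction energies shift by 0.8 kcal/mol in the median and differences change by 0.5 kcal/mol; eight in ten differences change by no more than 1.1 kcal/mol; of 153 pairs with a lower member in the gas phase, that member is still the lower in the conductor-like model of acetonitrile in 143, the other one in none, and the call is too close in 10; this pair was itself counted. For a pair of the class that was not counted, take the difference as it stands in the gas phase and use that value in the conductor-like model of acetonitrile: eight pairs out of ten stay within 1.1 kcal/mol; the lower member stays the lower in 143 of 153 pairs that can be ranked; one reaction energy alone shifts by 0.8 kcal/mol in the median, more than the 0.5 kcal/mol of a difference but short of double; whether the continuum model is right in itself, these counts do not say. Held against that rule, this pair's difference changes by 0.5 kcal/mol, within the rule's 1.1 kcal/mol; the 3-furyl member stays the lower member, in the gas phase and in the conductor-like model of acetonitrile.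

How often such an estimate holds was counted on some computed cases of the class; for further cases it may hold less often.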